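How does the step `c1coc(-c2cc[n:2]cc2)c1.C[C:8](=[O:9])[O:3][OH:6]>>c1coc(-c2cc[n+:2]([O-:6])cc2)c1.C[C:8]([OH:9])=[O:3]` run, from the bonds that change to the height of its barrier?

N2 is the nitrogen of a pyridine ring, and a furan ring sits on the ring carbon opposite N2. O6 is the outer oxygen of the peroxide unit and carries H6. O3 joins O6 to the carbonyl carbon C8, which bears the carbonyl oxygen O9 and a methyl group. As drawn, from left to right, this step is an oxidation of a pyridine at nitrogen to its N-oxide by a peracid. Two bonds form, N2-O6 and H6-O9, and two break, O6-H6 and O6-O3. On the acid side, O3-C8 rises to a double bond and C8-O9 drops to a single bond.

The forecaster reasoned that the lone pair of N2 would attack O6 along the axis of the O6-O3 bond. It expected the weak peroxide bond and the nucleophilic nitrogen to keep the barrier down, and it reasoned that attack on a neutral oxygen would push the barrier up. The forecaster thought that H6 would stay on O6 at the saddle and would move to O9 only afterwards, so N2-O6 should change earlier than H6-O9. The forecaster expected a central saddle, since O6-O3 should be only partly stretched when the lone pair commits. The forecaster concluded that oxygen transfer and then proton relay would give one transition state with two stages.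

By bond order is meant the Wiberg bond order in the IAO basis, by charge the IAO charge. Unless something else is named, an energy here is an electronic energy at B3LYP-D3(BJ)/def2-SVP in the gas phase, and a barrier is counted from the complex of the two partners.

Take N2 and O6 in the calculation: at 2% of the stretch of the path in which the bonds change the electronic energy at B3LYP-D3(BJ)/def2-SVP in the gas phase is 17.8 kcal/mol above the complex of the two partners, with N2-O6 at 2.14 Å (bond order 0.12), H6-O9 at 1.76 Å (0.10), O6-H6 at 0.99 Å (0.74), O6-O3 at 1.53 Å (0.84).

Where does the transition state lie? The transition state comes at 44% of the stretch of the path in which the bonds change. The blind forecast that the transition state would be central does not hold: judged by how far the bond changes have come at the transition state, 29% on average (under 40% early, over 60% late), the transition state is early; the per cent of the stretch says where it lies on the way, which is another measure.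

How high does the energy stand there? The calculation gives a barrier of 31.3 kcal/mol in electronic energy above the complex of the two partners at ωB97M-V/def2-TZVP//B3LYP-D3(BJ)/def2-SVP in the gas phase. The path's own value is a barrier of 25.7 kcal/mol in electronic energy above the complex of the two partners at B3LYP-D3(BJ)/def2-SVP in the gas phase. The blind forecast of 17.0 kcal/mol for the barrier in electronic energy above the complex of the two partners at B3LYP-D3(BJ)/def2-SVP in the gas phase lies 8.7 kcal/mol under the calculated value.

Do the bonds change together or one after the other? The blind forecast that N2-O6 would change before H6-O9 along the path holds: along the path N2-O6 changes before H6-O9. O6-O3 reaches half of its change at 40% of the stretch of the path in which the bonds change, and N2-O6 reaches half of its change at 56% of that stretch. H6-O9 reaches half of its change at 82% of that stretch, and O6-H6 reaches half of its change at 88% of that stretch. On the shape of the path, the blind forecast that the path would run in two stages does not hold: the path has a single stage.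

Turn to O6-O3 and H6-O9: at 74% of the stretch of the path in which the bonds change the electronic energy at B3LYP-D3(BJ)/def2-SVP in the gas phase is 18.0 kcal/mol above the complex of the two partners, with N2-O6 at 1.55 Å (bond order 0.86), H6-O9 at 1.48 Å (0.28), O6-H6 at 1.09 Å (0.58), O6-O3 at 2.15 Å (0.14). At 74% of that stretch the path is not yet at its end: the energy there lies 47.3 kcal/mol above the minimum at the product end of the path. The path as a whole carries a -29.3 kcal/mol reaction energy in electronic energy between the minima at the two ends of the path at B3LYP-D3(BJ)/def2-SVP in the gas phase.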